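Start with the drawing, as a synthetic chemist does: what sits on the two carbons that carry the nitrogen bridge? The step is `CC(C)O[C@H]1C[C@H:9]2[N:4]=[N:5][C@@H:7]1[CH:6]=[N:3]2>>CC(C)O[C@H]1C[CH:9]=[N:3][CH:6]=[CH:7]1.[N:5]#[N:4]`. C7 carries one hydrogen, N5, C6 and the ring carbon bearing the isopropoxy group. C9 carries one hydrogen, N4, N3 and the ring methylene. The isopropoxy group thus stands on the carbon next to C7, and the methylene stands next to C9. The step drawn here, read from left to right, is a retro-Diels-Alder loss of dinitrogen from the bridged adduct of an azine and an alkene or allene. Two bonds break, C7-N5 and N4-C9, and N5-N4 becomes the triple bond of the nitrogen molecule. In the six-membered ring that remains, C7-C6 rises to a double bond, C9-N3 rises to a double bond and N3-C6 drops to a single bond.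

The saddle point and the minima on both sides were optimised at B3LYP-D3(BJ)/def2-SVP, and every other level below is a single point on those structures. How high is the barrier at each level? What reaction energy does each level give? How far does each barrier stand from the one at the level of the optimisation?

Here the level is B3LYP-D3(BJ)/def2-SVP in the gas phase, energies are told in electronic energy and a barrier is measured from the reactant at its lowest located minimum, save where something else is named. On that footing the calculation arrives at a barrier of 7.9 kcal/mol at B3LYP-D3(BJ)/def2-SVP in the gas phase, in electronic energy, above the reactant at its lowest located minimum. The first single point carries a barrier of 11.3 kcal/mol at PBE0-D3(BJ)/def2-SVP//B3LYP-D3(BJ)/def2-SVP in the gas phase, in electronic energy, above the reactant at its lowest located minimum. The second comes to a barrier of 11.1 kcal/mol at ωB97X-D/6-311+G(d,p)//B3LYP-D3(BJ)/def2-SVP in the gas phase, in electronic energy, above the reactant at its lowest located minimum. The third brings a barrier of 10.8 kcal/mol at ωB97X-D/def2-TZVP//B3LYP-D3(BJ)/def2-SVP in the gas phase, in electronic energy, above the reactant at its lowest located minimum.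

Now the energy of the whole step, with the nitrogen molecule gone. The optimisation level itself yields a -30.3 kcal/mol reaction energy at B3LYP-D3(BJ)/def2-SVP in the gas phase, in electronic energy, between the separate, relaxed molecules of the two sides. The first single point carries a -22.1 kcal/mol reaction energy at PBE0-D3(BJ)/def2-SVP//B3LYP-D3(BJ)/def2-SVP in the gas phase, in electronic energy, between the separate, relaxed molecules of the two sides. The second comes to a -33.0 kcal/mol reaction energy at ωB97X-D/6-311+G(d,p)//B3LYP-D3(BJ)/def2-SVP in the gas phase, in electronic energy, between the separate, relaxed molecules of the two sides. The third brings a -34.5 kcal/mol reaction energy at ωB97X-D/def2-TZVP//B3LYP-D3(BJ)/def2-SVP in the gas phase, in electronic energy, between the separate, relaxed molecules of the two sides.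

That leaves the barriers set against one another, one level at a time. With B3LYP-D3(BJ)/def2-SVP as the reference, PBE0-D3(BJ)/def2-SVP//B3LYP-D3(BJ)/def2-SVP gives a barrier, counted from the reactant at its lowest located minimum, that is 3.4 kcal/mol higher, in electronic energy in the gas phase. Next in line, with B3LYP-D3(BJ)/def2-SVP as the reference, ωB97X-D/6-311+G(d,p)//B3LYP-D3(BJ)/def2-SVP gives a barrier, counted from the reactant at its lowest located minimum, that is 3.2 kcal/mol higher, in electronic energy in the gas phase. Finally, with B3LYP-D3(BJ)/def2-SVP as the reference, ωB97X-D/def2-TZVP//B3LYP-D3(BJ)/def2-SVP gives a barrier, counted from the reactant at its lowest located minimum, that is 2.9 kcal/mol higher, in electronic energy in the gas phase.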